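How far along its path does the saddle point of this step lie, and where does that position stand among the steps of its class?

The ring of atoms in which the bonds change comes straight from the reaction `C/[CH:9]=[S+:7]/[O-:2].O=C(C1CC1)[CH:8]=[CH2:4]>>C[C@@H:9]1[S:7][O:2][CH2:4][C@@H:8]1C(=O)C1CC1`: at the saddle point the reacting atoms C9, S7, O2, C4 and C8 form a ring of five. As drawn, from left to right, this step is a 1,3-dipolar cycloaddition of a sulfine (a thiocarbonyl oxide) to an alkene.

One partner is the sulfine `C/[CH:9]=[S+:7]/[O-:2]`, whose reacting part is a chain of three atoms, C9, S7 and O2. S7 carries the formal positive charge and O2 the formal negative charge. C9, the carbon end of the chain, is double-bonded to S7 and bears one hydrogen and a methyl group. O2, the other end, is bonded to S7 alone.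

The other partner is the cyclopropyl vinyl ketone `[CH2:4]=[CH:8]C(=O)C1CC1`, whose carbon-carbon double bond joins C8 and C4. C4 is a methylene end with two hydrogens. C8 bears one hydrogen and the carbonyl carbon of the ketone, and that carbonyl carbon carries the cyclopropyl ring, one atom away from C8.

Two bonds form. C9-C8 joins the methyl-bearing carbon of the sulfine to the acyl-bearing carbon of the alkene, and O2-C4 joins the terminal oxygen to the methylene end. C9-S7 drops to a single bond, and C8-C4 drops to a single bond. S7-O2 is drawn as a single bond on both sides of the arrow.

The product is `C[C@@H:9]1[S:7][O:2][CH2:4][C@@H:8]1C(=O)C1CC1`, a neutral five-membered ring with no formal charges left. Going round it, S7 is bonded to O2, O2 to C4, C4 to C8, C8 to C9, and C9 back to S7. The methyl group stays on C9 and the cyclopropyl ketone group stays on C8, which places these two substituted carbons next to each other in the ring. Both are stereocentres as drawn, and C4 is the ring's methylene. The transition state of this step is endo, with the ketone's carbonyl group s-trans to the reacting C8-C4 double bond.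

How far a bond has come means the share that it has made of its change in Wiberg bond order between the path's two ends; energies are electronic, at B3LYP-D3(BJ)/def2-SVP, in the gas phase, counted from the complex of the two partners. The barrier comes to 12.8 kcal/mol, the reaction energy to -30.9 kcal/mol. At the saddle point C9-C8 measures 2.36 Å (bond order 0.31) and O2-C4 measures 1.95 Å (bond order 0.45). There the two forming bonds have come 38% of their way on the mean; in its class, 299 steps computed alike, the median is 37% and eight of ten lie between 33% and 39%: this step lies at the upper edge of that span, within a point of its end. Of these steps the half with a reaction energy of -30.6 kcal/mol or under has its saddle points at a median of 36%, the other half at 38%: in this class the bonds have come less far at the saddle points of the more downhill steps; this step is of the more downhill half. Beside two other classes computed alike, from the most downhill on, each with its median reaction energy and the median of how far the bonds have come at its saddle points: a Diels-Alder reaction with an alkyne as the dienophile, 78 steps: -54.9 kcal/mol, 29%; this step's class, 299 steps: -30.6 kcal/mol, 37%; a [1,7]-sigmatropic hydrogen shift, 67 steps: -3.7 kcal/mol, 49%. Within 4 points of the median of this step's class: there lie eight of ten or more of its steps, and so much a next step of the class has to allow for; less far the more downhill that next step is. A basis as small as def2-SVP describes oxidised sulfur poorly. With the geometries unchanged, a better level, ωB97M-V/def2-TZVP, gives this step a barrier of 21.1 kcal/mol and a reaction energy of -26.5 kcal/mol. At ωB97M-V/def2-TZVP the median reaction energy for this step's class would be about -27 kcal/mol in place of -30.6 kcal/mol.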